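The bonds to be made in `Br[c:7]1[cH:2][cH:3]o[cH:4]1.FC(F)(F)/[N:6]=[CH:9]/c1ccccc1>>FC(F)(F)[N:6]1[C@H:3]2O[C@H:4]([C:7](Br)=[CH:2]2)[C@@H:9]1c1ccccc1` are C4-C9 and C3-N6. No bond is lost entirely. C9-N6 drops to a single bond, as do C4-C7 and C2-C3, and C7-C2 rises to a double bond. C7 keeps its bromine, C9 its phenyl ring and N6 its trifluoromethyl group. The ring oxygen stays bonded to C3 and C4 and becomes a bridge across the new six-membered ring of C3, C2, C7, C4, C9 and N6. The step drawn here, read from left to right, is a hetero-Diels-Alder reaction of a diene with a heterodienophile.

The saddle point and the minima on both sides were optimised at B3LYP-D3(BJ)/def2-SVP, and every other level named here is a single point on those geometries. At the saddle point the reacting atoms form a ring of six atoms, and the shape is endo. How high is the barrier at the geometry's own level, what do the other levels give for this saddle point, and how far does each value lie from the first?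

Unless the sentence names something else, read every energy as electronic energy at B3LYP-D3(BJ)/def2-SVP in the gas phase and every barrier as measured from the separated molecules. The starting value is a barrier that comes to 20.9 kcal/mol above the separated molecules, in electronic energy at B3LYP-D3(BJ)/def2-SVP in the gas phase. The same saddle point and minima carry a barrier that comes to 33.4 kcal/mol above the separated molecules, in electronic energy at B3LYP/def2-SVP//B3LYP-D3(BJ)/def2-SVP in the gas phase. Keeping the dispersion term of the geometry's own level and changing its basis set gives a barrier that comes to 20.7 kcal/mol above the separated molecules, in electronic energy at B3LYP-D3(BJ)/6-31G(d)//B3LYP-D3(BJ)/def2-SVP in the gas phase. Another functional on the geometry's own basis set gives a barrier that comes to 17.2 kcal/mol above the separated molecules, in electronic energy at PBE0-D3(BJ)/def2-SVP//B3LYP-D3(BJ)/def2-SVP in the gas phase. Two other functionals, on a basis set of their own, close the series. One of them gives a barrier that comes to 24.5 kcal/mol above the separated molecules, in electronic energy at M06-2X/def2-TZVP//B3LYP-D3(BJ)/def2-SVP in the gas phase. The other gives a barrier that comes to 23.1 kcal/mol above the separated molecules, in electronic energy at ωB97M-V/def2-TZVP//B3LYP-D3(BJ)/def2-SVP in the gas phase.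

What separates the two sides of the reaction at each level? The geometry's own level gives a reaction energy of -2.4 kcal/mol between the separate, relaxed molecules of the two sides, in electronic energy at B3LYP-D3(BJ)/def2-SVP in the gas phase. Next comes a reaction energy of 9.8 kcal/mol between the separate, relaxed molecules of the two sides, in electronic energy at B3LYP/def2-SVP//B3LYP-D3(BJ)/def2-SVP in the gas phase. The change of basis set gives a reaction energy of -2.7 kcal/mol between the separate, relaxed molecules of the two sides, in electronic energy at B3LYP-D3(BJ)/6-31G(d)//B3LYP-D3(BJ)/def2-SVP in the gas phase. The third functional gives a reaction energy of -11.0 kcal/mol between the separate, relaxed molecules of the two sides, in electronic energy at PBE0-D3(BJ)/def2-SVP//B3LYP-D3(BJ)/def2-SVP in the gas phase. The last pair opens with a reaction energy of -2.8 kcal/mol between the separate, relaxed molecules of the two sides, in electronic energy at M06-2X/def2-TZVP//B3LYP-D3(BJ)/def2-SVP in the gas phase. It closes with a reaction energy of -6.2 kcal/mol between the separate, relaxed molecules of the two sides, in electronic energy at ωB97M-V/def2-TZVP//B3LYP-D3(BJ)/def2-SVP in the gas phase.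

How far, then, does each barrier lie from the starting value? At B3LYP-D3(BJ)/def2-SVP, in electronic energy, the D3(BJ) dispersion term lowers the barrier, counted from the separated molecules, by 12.5 kcal/mol. For the change of basis set, from B3LYP-D3(BJ)/def2-SVP to B3LYP-D3(BJ)/6-31G(d)//B3LYP-D3(BJ)/def2-SVP the barrier, counted from the separated molecules, moves by 0.2 kcal/mol: the two values count as about the same; both barriers are in electronic energy in the gas phase. For the third functional, from B3LYP-D3(BJ)/def2-SVP to PBE0-D3(BJ)/def2-SVP//B3LYP-D3(BJ)/def2-SVP the barrier, counted from the separated molecules, falls by 3.7 kcal/mol; both barriers are in electronic energy in the gas phase. In the remaining pair, from B3LYP-D3(BJ)/def2-SVP to M06-2X/def2-TZVP//B3LYP-D3(BJ)/def2-SVP the barrier, counted from the separated molecules, rises by 3.6 kcal/mol; both barriers are in electronic energy in the gas phase. Lastly, from B3LYP-D3(BJ)/def2-SVP to ωB97M-V/def2-TZVP//B3LYP-D3(BJ)/def2-SVP the barrier, counted from the separated molecules, rises by 2.2 kcal/mol; both barriers are in electronic energy in the gas phase.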